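`O=C[C:3]([CH:7]=[CH2:5])=[CH2:8].c1cncc(C[CH:2]=[O:4])c1`

Student: What happens to this ring closure when the chlorine on C3 of the diene is replaced by a formyl group?

Tutor: Let us start with what is drawn. The formyl member is `O=C[C:3]([CH:7]=[CH2:5])=[CH2:8].c1cncc(C[CH:2]=[O:4])c1>>O=C[C:3]1=[CH:7][CH2:5][C@H:2](Cc2cccnc2)[O:4][CH2:8]1`, and the chloro member is `Cl[C:3]([CH:7]=[CH2:5])=[CH2:8].c1cncc(C[CH:2]=[O:4])c1>>Cl[C:3]1=[CH:7][CH2:5][C@H:2](Cc2cccnc2)[O:4][CH2:8]1`. Both dienes meet the same aldehyde, `[O:4]=[CH:2]Cc1cccnc1`. In each reaction C5-C2 forms and C8-O4 forms, and the product holds a ring of six atoms. C3-C8 and C5-C7 drop to single bonds, C7-C3 rises to a double bond, and C2-O4 drops to a single bond. The group that varies stands on C3. That atom takes no new bond, but it is joined directly to C8, which bonds to O4.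

From the structures, a formyl group on C3 would turn that alkene into an enal fragment with C8 as its beta carbon. The forecaster reasoned that O4 would attack C8 along the natural polarity of a conjugate addition. It argued that negative character on the formyl side should spread into the carbonyl. The forecaster thought that a chlorine on C3 would push some density onto C8 and would drain the diene as a whole. It concluded that the chlorine would work against the required polarization. The forecaster expected the formyl member to have the lower barrier and guessed a size for the gap.

In the calculation, the level is ωB97M-V/def2-TZVP//B3LYP-D3(BJ)/def2-SVP in the gas phase, the energies are given in electronic energy and a barrier is counted from the separated molecules, unless something else is named. The blind forecast that the formyl member would have the lower barrier holds: the barrier in electronic energy above the separated molecules at ωB97M-V/def2-TZVP//B3LYP-D3(BJ)/def2-SVP in the gas phase for the chloro member, 25.0 kcal/mol, is higher than that for the formyl member, 19.4 kcal/mol. Now the size of the gap. The blind forecast of 2.5 kcal/mol for the gap by which the formyl member would lie below the other, both barriers taken in electronic energy above the separated molecules at ωB97M-V/def2-TZVP//B3LYP-D3(BJ)/def2-SVP in the gas phase, came out 3.1 kcal/mol too small. The barrier in electronic energy above the separated molecules at ωB97M-V/def2-TZVP//B3LYP-D3(BJ)/def2-SVP in the gas phase of the formyl member lies 5.6 kcal/mol below that of the chloro member.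

Let us look at each transition state. The group on C3 stands beside C8, and the bond to ask about there is C8-O4. C8-O4 at the transition state of the chloro member, 2.03 Å, is longer than that bond at the transition state of the formyl member, 1.97 Å. Now both new bonds, member by member: the transition state of the chloro member has 2.05 Å for C5-C2 and 2.03 Å for C8-O4 at the transition state of the chloro member, and that of the formyl member has 2.08 Å for C5-C2 and 1.97 Å for C8-O4 at the transition state of the formyl member.

C8 also carries a charge worth reading. Charges are IAO charges and bond orders are Wiberg bond orders in the IAO basis, at B3LYP-D3(BJ)/def2-SVP. The charge on C8 at the transition state of the chloro member, -0.14 e, is more negative than that at the transition state of the formyl member, -0.11 e. For the remaining atoms, the two members are about the same in the C5-C2 distance, the charge on C5, the charge on C2 and the charge on O4, all at the transition state. As for the position along the path, the transition state is central in both members.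

Then comes the end of the step, where the reaction energy in electronic energy between the separate, relaxed molecules of the two sides at ωB97M-V/def2-TZVP//B3LYP-D3(BJ)/def2-SVP in the gas phase for the formyl member, -32.8 kcal/mol, is lower than that for the chloro member, -29.7 kcal/mol. Finally, the barrier in electronic energy above the separated molecules at B3LYP-D3(BJ)/def2-SVP in the gas phase for the chloro member, 17.4 kcal/mol, is higher than that for the formyl member, 12.4 kcal/mol.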